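`Cl[C:5]([CH:6]=[CH2:3])=[CH2:4].C[N:8]=[O:2]`

The ring of reacting atoms at the saddle point has six members, C3, C6, C5, C4, O2 and N8, and the reaction as drawn is `Cl[C:5]([CH:6]=[CH2:3])=[CH2:4].C[N:8]=[O:2]>>C[N:8]1[CH2:3][CH:6]=[C:5](Cl)[CH2:4][O:2]1`. As drawn, from left to right, this step is a hetero-Diels-Alder reaction of a diene with a heterodienophile. The diene `[CH2:3]=[CH:6][C:5](=[CH2:4])Cl` is a chain of four carbon atoms with the double bonds C3-C6 and C5-C4, joined through C6-C5; C3 and C4 are its methylene ends, C5 bears the chlorine atom and C6 a hydrogen atom. The heterodienophile `C[N:8]=[O:2]` is nitrosomethane, with a methyl group on N8 and a double bond N8-O2. Two bonds form: C3-N8 joins one methylene end to nitrogen, and C4-O2 joins the other to oxygen. C3-C6, C5-C4 and N8-O2 each drop to a single bond, and C6-C5 rises to a double bond. The product `CN1CC=C(Cl)CO1` is a six-membered ring in which nitrogen and oxygen are neighbours and the chlorine atom stands on the ring's double bond. In this class two molecules meet at the saddle point; its barriers here are measured from the separated molecules, at B3LYP-D3(BJ)/def2-SVP, on that level's own geometries and harmonic frequencies, each gas ideal at 1 atm, 298.15 K. This step's numbers are for its exo transition state. Zero-point energy, thermal enthalpy and entropy all change on the way up; the first two changes, and minus the temperature times the third, make the electronic barrier a free energy of activation. This step has an electronic barrier of 12.2 kcal/mol; in free energy it stands at 26.9 kcal/mol: a correction of +14.7 kcal/mol. +13.8 kcal/mol is the entropy term by itself: where two molecules moved and turned freely, one unit does so at the saddle point, and the rest has become vibration. 630 steps counted for the class: a median correction of +15.1 kcal/mol, four in five between +14.2 kcal/mol and +15.9 kcal/mol; this step's correction lies inside that range. With only the electronic barrier of a further step in hand: add 15.1 kcal/mol, keep 0.9 kcal/mol as margin; at least four of five counted steps lay inside. Here: 12.2 kcal/mol plus 15.1 kcal/mol makes 27.3 kcal/mol, against 26.9 kcal/mol computed: 0.4 kcal/mol apart, inside the margin. With the geometries unchanged, a better level, ωB97M-V/def2-TZVP, gives this step an electronic barrier of 22.3 kcal/mol.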